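I start with the bonds that have to be made and broken, and I read them off `CCC[C:5]#[N+:1][S-:8].c1cc([CH:7]=[CH2:3])cs1>>CCC[C:5]1=[N:1][S:8][C@H:7](c2ccsc2)[CH2:3]1`. C5-C3 and S8-C7 are the two new bonds. Nothing breaks outright. C5-N1 is drawn triple on the left and double on the right, and C3-C7 drops to a single bond. As drawn, from left to right, this step is a 1,3-dipolar cycloaddition of a nitrile sulfide to an alkene.

Now I check the ends. In the left molecule, C5 carries the propyl chain, N1 carries the formal plus charge and S8 carries the formal minus charge. In the vinyl group, C7 carries the thiophene ring and C3 is the methylene end. So C5 pairs with the methylene end, and S8 pairs with the carbon that bears the thiophene ring. I count the drawn product: C5, N1, S8, C7 and C3 make a five-membered ring. S8 sits between N1 and C7, and C3 links C7 back to C5. The propyl chain and the thiophene ring are outside the list of changing bonds.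

The drawing gives me the connections and stops there. How high is the barrier? What is the reaction energy? How far do those two numbers differ from level to level? I have to keep each number tied to its level.

The saddle point and the minima on both sides were optimised at B3LYP-D3(BJ)/def2-SVP. Every other level here is a single point on those geometries. I fix the convention now: the level is B3LYP-D3(BJ)/def2-SVP in the gas phase and the energies are given in electronic energy, unless something else is named; a barrier is counted from the separated molecules.

The calculation gives a barrier in electronic energy above the separated molecules at B3LYP-D3(BJ)/def2-SVP in the gas phase that comes to 3.4 kcal/mol. For the whole step I have a reaction energy in electronic energy between the separate, relaxed molecules of the two sides at B3LYP-D3(BJ)/def2-SVP in the gas phase that comes to -41.7 kcal/mol.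

Which level shares its basis set with the geometry's own? I take that one next. There I find a barrier in electronic energy above the separated molecules at B3LYP/def2-SVP//B3LYP-D3(BJ)/def2-SVP in the gas phase that comes to 11.8 kcal/mol. In electronic energy in the gas phase, the change from B3LYP-D3(BJ)/def2-SVP to B3LYP/def2-SVP//B3LYP-D3(BJ)/def2-SVP raises the barrier, counted from the separated molecules, by 8.4 kcal/mol. For the whole step I write down a reaction energy in electronic energy between the separate, relaxed molecules of the two sides at B3LYP/def2-SVP//B3LYP-D3(BJ)/def2-SVP in the gas phase that comes to -32.4 kcal/mol.

The remaining level differs in both parts of its name. Here the calculation has a barrier in electronic energy above the separated molecules at M06-2X/6-31G(d)//B3LYP-D3(BJ)/def2-SVP in the gas phase that comes to 8.5 kcal/mol. In electronic energy in the gas phase, the change from B3LYP-D3(BJ)/def2-SVP to M06-2X/6-31G(d)//B3LYP-D3(BJ)/def2-SVP raises the barrier, counted from the separated molecules, by 5.1 kcal/mol. I close the ledger with a reaction energy in electronic energy between the separate, relaxed molecules of the two sides at M06-2X/6-31G(d)//B3LYP-D3(BJ)/def2-SVP in the gas phase that comes to -46.2 kcal/mol.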